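Which bonds have to be made and broken in `C[C:8](=O)[O:2]/[CH:6]=[CH:5]\[CH:4]=[N:1]\c1cccc(C#N)c1>>C[C:8](=O)[N:1](c1cccc(C#N)c1)/[CH:4]=[CH:5]\[CH:6]=[O:2]`? N1-C8 forms and O2-C8 breaks. As drawn, from left to right, this step is a 1,5-shift of an acyl group from oxygen to nitrogen.

What is the molecule on the left? `C[C:8](=O)[O:2]/[CH:6]=[CH:5]\[CH:4]=[N:1]\c1cccc(C#N)c1` is an enol acetate that also holds an imine. C8, the carbonyl carbon of the acetyl group, is bonded to O2. O2 is bonded to C6, and a chain of five atoms runs from O2 through C6, C5 and C4 to N1. The chain is drawn with a double bond between C5 and C6, a single bond between C4 and C5, and a double bond between N1 and C4.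

What is the molecule on the right? `C[C:8](=O)[N:1](/[CH:4]=[CH:5]\[CH:6]=[O:2])c1cccc(C#N)c1` is an amide and an aldehyde in one chain. N1 is bonded to C8, to C4 and to the aryl ring. O2 is now the aldehyde oxygen on C6.

Which bonds of the chain change as drawn? N1-C4 drops to a single bond. C4-C5 rises to a double bond. C5-C6 drops to a single bond. C6-O2 rises to a double bond.

What sits at the reacting atoms? C8 carries a methyl group and its carbonyl oxygen. N1 carries a phenyl ring with a cyano group meta to N1. On the left, O2 and C4 stand cis across the double bond between C5 and C6, and the ring stands trans to C5 across the double bond between N1 and C4. On the right, N1 and C6 stand cis across the double bond between C4 and C5.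

Only the level of the energy changes: the geometries are those of B3LYP-D3(BJ)/def2-SVP; electronic energies in the gas phase are used throughout; reaction energies are differences between the reactant and the product, each at its lowest located minimum.

This step's reaction energy reads -3.2 kcal/mol at B3LYP-D3(BJ)/def2-SVP and -1.8 kcal/mol at ωB97M-V/def2-TZVP; that is a shift of +1.4 kcal/mol.

In this class, with 156 steps counted, the shift has a median of +2.6 kcal/mol, eight of ten from +0.7 kcal/mol to +3.4 kcal/mol; this step is among those counted and lies inside that span.

As to a further step of the class, the class's rule gives its reaction energy at ωB97M-V/def2-TZVP as the one at B3LYP-D3(BJ)/def2-SVP plus 2.6 kcal/mol, give or take 1.9 kcal/mol (how far the span above reaches from its median); such a margin covers the move from one level to the other and says nothing of the error left at the second.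

For this step the rule yields -3.2 kcal/mol plus 2.6 kcal/mol, that is -0.6 kcal/mol; the calculation at ωB97M-V/def2-TZVP has -1.8 kcal/mol, a gap of 1.2 kcal/mol, inside the margin.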